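The forecaster thought of a cycloaddition as soon as it saw the two structures. I start there as well, and I keep to what is drawn. Partner A is `[CH:9]#[N+:8][NH-:4]`, which bears N4, N8 and C9, and partner B is `CC(=O)O[C:5]1=[CH:1]CCC1`, which bears C1 and C5. Partner A is a chain of three heavy atoms, C9, N8 and N4, with a formal positive charge on N8 and a formal negative charge on N4. Partner B is a five-membered carbon ring with one double bond, C1-C5, and the acetate oxygen sits on C5. In the product C9-C1 is a new bond. N4-C5 is a new bond too. C5 ends up with no hydrogen, bonded to oxygen, to nitrogen and to two carbons. That much I can read off.

Now the forecast, step by step. The forecaster reasoned that the acetate oxygen on C5 pushes electron density onto C1. It reasoned that C1 is then the nucleophilic end of the double bond. To the forecaster, C9 was the electrophilic end of the three-atom chain. It expected C9 to reach toward C1 readily, giving the tighter of the two contacts at the saddle point. The forecaster argued that C5 bears the oxygen and is becoming a quaternary centre. It expected the contact of N4 with C5 to stay the looser one for these reasons. The forecaster judged the three-atom chain to be very reactive, and it assumed a small frontier gap to the double bond. It expected a strong interaction between the two molecules, so the saddle point should come while they are still apart and undistorted. It thought that the five-membered carbon ring would add nothing to the cost. A low barrier was therefore expected.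

I move on to the optimised saddle point. The reacting atoms form a ring of five atoms there, and the structure has a single imaginary frequency of 379i cm-1. I take the carbon-carbon contact and commit to it. The calculation finds C9-C1 at 2.20 Å at the transition state. On this distance: the forecast of 2.22 Å for C9-C1 was 0.02 Å too long, which counts as a hit. Next the nitrogen-carbon contact. The same structure has N4-C5 at 2.57 Å. The forecast of 2.48 Å for N4-C5 was 0.09 Å too short, which counts as a hit.

How far along the way is this geometry? I need a measure, and I fix it once: by bond order is meant the Wiberg bond order in the IAO basis, by charge the IAO charge, at B3LYP-D3(BJ)/def2-SVP. With that measure, on average the two forming bonds stand at 22% of their change in bond order at the transition state. As for where the saddle point sits, the blind forecast that the transition state would be early holds: the saddle point is early.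

What remains is the height. The convention comes before the number: barriers are counted from the separated molecules; unless something else is named they are given in electronic energy, in the gas phase, at ωB97M-V/def2-TZVP//B3LYP-D3(BJ)/def2-SVP. The climb to the saddle point comes out as a barrier of 6.3 kcal/mol in electronic energy above the separated molecules at ωB97M-V/def2-TZVP//B3LYP-D3(BJ)/def2-SVP in the gas phase. For the energy, the blind forecast of 11.0 kcal/mol for the barrier in electronic energy above the separated molecules at ωB97M-V/def2-TZVP//B3LYP-D3(BJ)/def2-SVP in the gas phase was 4.7 kcal/mol too high.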